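`C[C:9]1=[C:1](c2cccc(Cl)c2)[C@H:2]2CC[C@@H:8]1[C:4]2=[O:5]`

In the reactant, the ketone carbon C4 stands between the ring carbons C2 and C8, each of which carries one hydrogen, and the neighbours of these two carbons, C1 and C9, are joined by a carbon-carbon double bond, with a meta-chlorophenyl group on C1 and a methyl group on C9: `C[C:9]1=[C:1](c2cccc(Cl)c2)[C@H:2]2CC[C@@H:8]1[C:4]2=[O:5]>>C[C:9]1=[CH:8]CC[CH:2]=[C:1]1c1cccc(Cl)c1.[C-:4]#[O+:5]`. The step drawn here, read from left to right, is a cheletropic loss of carbon monoxide from a cyclic ketone to a diene. The ketone is bicyclic: a six-membered carbocycle spanned by a one-atom carbonyl bridge. Apart from that bridge and the alkene stretch through C1 and C9, a chain of two methylene groups links C2 and C8. Two bonds break, C2-C4 and C8-C4, and both belong to the carbonyl carbon, whose one remaining partner is O5. The product side holds two molecules. One is carbon monoxide, drawn with a triple bond between C4 and O5, a formal negative charge on C4 and a formal positive charge on O5; the ketone has a neutral double bond between these atoms. The other is the diene, a six-membered carbocycle with two double bonds. In it, C2-C1 rises to a double bond and C9-C8 rises to a double bond, while C1-C9 drops to a single bond. Neither product holds a bond between atoms that are unbonded in the ketone. In the diene, the meta-chlorophenyl group and the methyl group stand on adjacent carbons at the inner ends of the two double bonds, and the two methylene groups join the outer ends, C2 and C8. The geometries come from B3LYP-D3(BJ)/def2-SVP and stay the same at both levels; electronic energies in the gas phase are used throughout; a reaction energy is the difference between the separate, relaxed molecules of the two sides. This step's reaction energy reads 14.0 kcal/mol at B3LYP-D3(BJ)/def2-SVP and 10.0 kcal/mol at ωB97M-V/def2-TZVP: the reaction energy shifts by -4.0 kcal/mol. In this class, with 454 steps counted, the median shift is -4.6 kcal/mol and eight of ten fall between -6.5 kcal/mol and -3.4 kcal/mol; this step is among those counted and lies inside that span. On a further step of the class, take 4.6 kcal/mol off the value at B3LYP-D3(BJ)/def2-SVP, and the result estimates its reaction energy at ωB97M-V/def2-TZVP, with a margin of 1.9 kcal/mol, that span's farthest reach from its median; the margin tells how well the one level can stand in for the other in this class, not how accurate either is. Worked on this step, 14.0 kcal/mol less 4.6 kcal/mol makes 9.4 kcal/mol, against 10.0 kcal/mol at ωB97M-V/def2-TZVP; 0.6 kcal/mol apart, inside the margin.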